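Which bonds have to be made and broken in `C/[C:7](=[N:3]/O)[CH2:8][O:4][CH3:5]>>[O:4]=[CH2:5].C[C:7]([NH:3]O)=[CH2:8]`? In the reactant, O4 joins C8 to the methyl carbon C5, and H5 is one of the three hydrogens on C5. C8 is bonded to C7, which carries a methyl group and a double bond to N3, and N3 carries a hydroxyl group. N3-H5 forms, C5-H5 breaks and O4-C8 breaks: one bond made, two broken. C5-O4 rises to a double bond, C8-C7 rises to a double bond, and C7-N3 drops to a single bond. C5 leaves with O4 as `[CH2:5]=[O:4]`, and the rest of the molecule ends as `[CH2:8]=[C:7](C)[NH:3]O`, with the former H5 on N3.

Where does the path run? At the saddle point the reacting atoms form a ring of six atoms. That saddle point and the minima on both sides were optimised at B3LYP-D3(BJ)/def2-SVP in the gas phase. Every other level here is a single point on those geometries.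

How high is the barrier at the level of the geometries? Barriers are counted from the minimum at the reactant end of the path; unless something else is named they are given in electronic energy, in the gas phase, at B3LYP-D3(BJ)/def2-SVP. For this step the calculation finds a barrier in electronic energy above the minimum at the reactant end of the path at B3LYP-D3(BJ)/def2-SVP in the gas phase that comes to 57.3 kcal/mol.

What comes out when the dispersion term is left out of the energy? On those geometries the calculation arrives at a barrier in electronic energy above the minimum at the reactant end of the path at B3LYP/def2-SVP//B3LYP-D3(BJ)/def2-SVP in the gas phase that comes to 58.6 kcal/mol.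

What do the two remaining levels give, M06-2X/def2-TZVP and ωB97M-V/def2-TZVP? They share a basis set, and it is another basis set than the one used so far. The saddle point and its two minima receive a barrier in electronic energy above the minimum at the reactant end of the path at M06-2X/def2-TZVP//B3LYP-D3(BJ)/def2-SVP in the gas phase that comes to 65.5 kcal/mol. The same geometries also receive a barrier in electronic energy above the minimum at the reactant end of the path at ωB97M-V/def2-TZVP//B3LYP-D3(BJ)/def2-SVP in the gas phase that comes to 64.3 kcal/mol.

And the two ends of the path, taken by themselves? The calculation arrives at a reaction energy of 15.1 kcal/mol in electronic energy between the minima at the two ends of the path at B3LYP-D3(BJ)/def2-SVP in the gas phase. On the same geometries there stands a reaction energy of 14.6 kcal/mol in electronic energy between the minima at the two ends of the path at B3LYP/def2-SVP//B3LYP-D3(BJ)/def2-SVP in the gas phase. Next comes a reaction energy of 16.6 kcal/mol in electronic energy between the minima at the two ends of the path at M06-2X/def2-TZVP//B3LYP-D3(BJ)/def2-SVP in the gas phase. The last one gives a reaction energy of 15.1 kcal/mol in electronic energy between the minima at the two ends of the path at ωB97M-V/def2-TZVP//B3LYP-D3(BJ)/def2-SVP in the gas phase.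

How far does each barrier lie from the one at the level of the geometries? The dispersion term comes up for its own answer. At B3LYP-D3(BJ)/def2-SVP, in electronic energy, the D3(BJ) dispersion term lowers the barrier, counted from the minimum at the reactant end of the path, by 1.3 kcal/mol. For the next level in line, in electronic energy in the gas phase, the change from B3LYP-D3(BJ)/def2-SVP to M06-2X/def2-TZVP//B3LYP-D3(BJ)/def2-SVP raises the barrier, counted from the minimum at the reactant end of the path, by 8.2 kcal/mol. And for the remaining one, in electronic energy in the gas phase, the change from B3LYP-D3(BJ)/def2-SVP to ωB97M-V/def2-TZVP//B3LYP-D3(BJ)/def2-SVP raises the barrier, counted from the minimum at the reactant end of the path, by 7.0 kcal/mol.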